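Which bonds change in the step below, and what barrier does it have in each of two kinds of calculation? The groups at the reacting atoms can be read off `CC(C)(c1cccc(Cl)c1)[C:7]#[CH:6].Cl[B:4](Cl)[Cl:2]>>CC(C)(c1cccc(Cl)c1)/[C:7](=[CH:6]/[Cl:2])[B:4](Cl)Cl`. C6 is the terminal carbon of the alkyne `[CH:6]#[C:7]C(C)(C)c1cccc(Cl)c1` and bears one hydrogen. C7, the other carbon of the triple bond, bears a quaternary carbon, which carries two methyl groups and a benzene ring with a chlorine meta to the point of attachment. The second molecule, boron trichloride `Cl[B:4](Cl)[Cl:2]`, has B4 at its centre with three chlorine atoms on it, and Cl2 is one of these three. The step drawn here, read from left to right, is a haloboration of an alkyne, boron and the halogen adding to one side over four centres.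

Four atoms take part: C7, C6, B4 and Cl2. Boron attaches to the internal carbon of the alkyne, where C7-B4 forms. The chlorine attaches to the terminal carbon, where C6-Cl2 forms, and B4-Cl2 breaks. The C7-C6 triple bond is drawn as a double bond on the right-hand side. B4 has three neighbours in the reactant and three in the product, with C7 in the place of Cl2. In the product `CC(C)(/[C:7](=[CH:6]/[Cl:2])[B:4](Cl)Cl)c1cccc(Cl)c1`, C7 bears B4 with its two remaining chlorine atoms, C6 bears Cl2 and its hydrogen, and B4 and Cl2 stand on the same side of the double bond.

Counted from the separated molecules: electronic energies, gas phase, geometries from B3LYP-D3(BJ)/def2-SVP throughout. 13.9 kcal/mol at B3LYP-D3(BJ)/def2-SVP, 18.8 kcal/mol at ωB97M-V/def2-TZVP: this step's barrier moves by +4.9 kcal/mol between the two. Computed alike, 87 steps of its class show a median move of +4.5 kcal/mol; eight of ten moves range from +3.1 kcal/mol to +5.2 kcal/mol: this step lies inside that span. For a next step of this class computed alike, add the class's median to its barrier at B3LYP-D3(BJ)/def2-SVP and allow 1.4 kcal/mol either way for the barrier at ωB97M-V/def2-TZVP: the sum lay that near in eight of ten or more of the steps counted. With nothing added this step's barriers at B3LYP-D3(BJ)/def2-SVP and at ωB97M-V/def2-TZVP lie 4.9 kcal/mol apart; the median puts the sum at 18.4 kcal/mol, a distance of 0.4 kcal/mol: within the allowance. This step belongs to the 87 steps counted.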